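The drawn structures already fix much of this case. In `[CH2:3]=[S+:2][O-:9]` the sulfur S2 stands between a methylene end, C3, and an oxygen end, O9, and the drawing places a formal positive charge on S2 and a formal negative charge on O9. In `C[C:5]#[C:1]c1cccc([N+](=O)[O-])c1` the triple bond joins C5, which bears a methyl group, to C1, which bears the nitrophenyl ring. The two ends of the first partner are different atoms, and the two alkyne carbons carry different groups. Two pairings are therefore possible.

Two bonds form on each path. On path 2, C3-C1 forms and O9-C5 forms: `[CH2:3]=[S+:2][O-:9].C[C:5]#[C:1]c1cccc([N+](=O)[O-])c1>>C[C:5]1=[C:1](c2cccc([N+](=O)[O-])c2)[CH2:3][S:2][O:9]1`. The product `C[C:5]1=[C:1](c2cccc([N+](=O)[O-])c2)[CH2:3][S:2][O:9]1` has the methylene carbon on the aryl-bearing carbon and the oxygen on the methyl-bearing carbon. On path 1, C3-C5 forms and O9-C1 forms: `[CH2:3]=[S+:2][O-:9].C[C:5]#[C:1]c1cccc([N+](=O)[O-])c1>>C[C:5]1=[C:1](c2cccc([N+](=O)[O-])c2)[O:9][S:2][CH2:3]1`. The product `C[C:5]1=[C:1](c2cccc([N+](=O)[O-])c2)[O:9][S:2][CH2:3]1` has the oxygen on the aryl-bearing carbon and the methylene carbon on the methyl-bearing carbon. Each product contains a ring of five atoms as drawn, made up of C1, C5, C3, S2 and O9. In both products C3-S2 drops to a single bond, and C1-C5 is drawn as a double bond.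

The drawings show which atoms must bond, but they leave the pairing open. The forecaster reasoned that C3 would be the strongly nucleophilic end and that O9 would mostly follow once the carbon had committed. It reasoned that the aryl ring would conjugate with C1. The forecaster argued that an incoming nucleophile would prefer the far carbon C5 and would leave negative character on C1, where the ring and the nitro group could delocalize it (a mistake about the nitro group, which is meta and can stabilize that charge only inductively). Path 2 would then be the mismatched pairing. The forecaster thought that the compact oxygen would tolerate the aryl-bearing C1 and that C3 would go to the carbon with only a methyl group. The forecaster expected that path 1 would have the lower barrier.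

Energies are given in electronic energy at ωB97M-V/def2-TZVP//B3LYP-D3(BJ)/def2-SVP in the gas phase, unless something else is named, and a barrier is counted from the separated molecules. Concerning the two barriers, the blind forecast that path 1 would have the lower barrier does not hold: the barrier in electronic energy above the separated molecules at ωB97M-V/def2-TZVP//B3LYP-D3(BJ)/def2-SVP in the gas phase on path 2, 22.5 kcal/mol, and that on path 1, 23.3 kcal/mol, are about the same.

In both paths the reacting atoms form a ring of five atoms at the transition state. Each of these structures can be read through its two new bonds. Charges are IAO charges and bond orders are Wiberg bond orders in the IAO basis, at B3LYP-D3(BJ)/def2-SVP. For the pairing that joins the methylene end to the aryl-bearing carbon, C3-C1 has covered 33% of the way to its product bond order at the transition state of path 2, and O9-C5 has covered 28% of the way to its product bond order. The opposite pairing comes next: C3-C5 has covered 42% of the way to its product bond order at the transition state of path 1, and O9-C1 has covered 17% of the way to its product bond order. Within that pair of bonds, C3-C5 is further along than O9-C1 at the transition state of path 1. As for the position along the reaction coordinate, the transition state is early in both paths.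

Setting the two barriers directly side by side, the barrier in electronic energy above the separated molecules at ωB97M-V/def2-TZVP//B3LYP-D3(BJ)/def2-SVP in the gas phase of path 1 and that of path 2 lie 0.8 kcal/mol apart, which counts as about the same. Path 2 and path 1 lie too close to name a winner.

The charges of the two structures can then be compared atom by atom. At the methylene end, the charge on C3 at the transition state of path 2, -0.44 e, and that at the transition state of path 1, -0.44 e, are about the same. At the oxygen end, the charge on O9 at the transition state of path 1, -0.74 e, is more negative than that at the transition state of path 2, -0.70 e. The alkyne carbons complete the set. The structure on path 2 shows a charge of -0.10 e on C1 at the transition state of path 2 and a charge of 0.08 e on C5. The structure on path 1 shows a charge of 0.00 e on C1 at the transition state of path 1 and a charge of -0.04 e on C5.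

Beyond the transition states lie the two products, and for these the reaction energy in electronic energy between the separate, relaxed molecules of the two sides at ωB97M-V/def2-TZVP//B3LYP-D3(BJ)/def2-SVP in the gas phase on path 1, -49.6 kcal/mol, is higher than that on path 2, -51.5 kcal/mol. A final look at the same two transition states brings in a second set of energies: the barrier in electronic energy above the separated molecules at B3LYP-D3(BJ)/def2-SVP in the gas phase on path 2, 12.8 kcal/mol, and that on path 1, 12.4 kcal/mol, are about the same.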